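What is the barrier of the step `CC[CH:3]=[N+:7]=[N-:1].c1coc([C:4]#[N:6])n1>>CC[C@@H:3]1[N:7]=[N:1][N:6]=[C:4]1c1ncco1`, given that one saddle point can be quoted as several correct numbers?

The answer starts from the structures. C3 is the diazo carbon and carries an ethyl group and one hydrogen. It is bonded to N7, the central nitrogen, which bears the formal positive charge, and N1 is the terminal nitrogen, which bears the formal negative charge. C4 is the cyano carbon, attached to the ring carbon that lies between the oxygen and the nitrogen of the five-membered ring, and N6 is the cyano nitrogen. In the product, C3-C4 and N1-N6 are the two new bonds, C3-N7 drops to a single bond, and C4-N6 drops to a double bond. The product holds a new ring of five atoms: C3, N7, N1, N6 and C4.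

The step drawn here, read from left to right, is a 1,3-dipolar cycloaddition of a diazo compound to a cyano group.

Two questions are open. How high is the saddle point in bare electronic energy? What happens to that number as each further kind of energy takes its place?

Unless the sentence names something else, read every energy as electronic energy at ωB97M-V/def2-TZVP on geometries from B3LYP-D3(BJ)/def2-SVP in the gas phase and every barrier as measured from the separated molecules.

The calculation gives a 10.3 kcal/mol barrier at ωB97M-V/def2-TZVP//B3LYP-D3(BJ)/def2-SVP in the gas phase, in electronic energy, above the separated molecules.

With zero-point energy, the step has an 11.6 kcal/mol barrier at ωB97M-V/def2-TZVP//B3LYP-D3(BJ)/def2-SVP in the gas phase, in electronic energy with zero-point energy, above the separated molecules.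

At B3LYP-D3(BJ)/def2-SVP in the gas phase, electronic energy with zero-point energy in place of electronic energy raises the barrier, counted from the separated molecules, by 1.3 kcal/mol.

Enthalpy is the next kind, and here the step shows an 11.0 kcal/mol barrier at ωB97M-V/def2-TZVP//B3LYP-D3(BJ)/def2-SVP in the gas phase, in enthalpy, above the separated molecules.

At B3LYP-D3(BJ)/def2-SVP in the gas phase, enthalpy in place of electronic energy moves the barrier, counted from the separated molecules, by 0.7 kcal/mol: the two values count as about the same.

Harmonic free energy comes next, and the saddle point stands at a 24.6 kcal/mol barrier at ωB97M-V/def2-TZVP//B3LYP-D3(BJ)/def2-SVP in the gas phase, in free energy (harmonic, 1 atm), above the separated molecules.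

At B3LYP-D3(BJ)/def2-SVP in the gas phase, free energy (harmonic, 1 atm) in place of electronic energy raises the barrier, counted from the separated molecules, by 14.3 kcal/mol.

The treatment of low modes after Grimme gives each vibration an entropy between that of a harmonic oscillator and that of a free rotor, the softer the vibration the closer to the rotor, while zero-point energy and enthalpy stay harmonic.

Under that treatment the step has a 25.0 kcal/mol barrier at ωB97M-V/def2-TZVP//B3LYP-D3(BJ)/def2-SVP in the gas phase, in free energy (low modes after Grimme, 1 atm), above the separated molecules.

What does the standard state do to these free energies? The harmonic treatment on the molar state yields a 22.7 kcal/mol barrier at ωB97M-V/def2-TZVP//B3LYP-D3(BJ)/def2-SVP in the gas phase, in free energy (harmonic, 1 M), above the separated molecules.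

The treatment after Grimme on that same state yields a 23.1 kcal/mol barrier at ωB97M-V/def2-TZVP//B3LYP-D3(BJ)/def2-SVP in the gas phase, in free energy (low modes after Grimme, 1 M), above the separated molecules.

At B3LYP-D3(BJ)/def2-SVP in the gas phase, free energy (low modes after Grimme, 1 M) in place of electronic energy raises the barrier, counted from the separated molecules, by 12.8 kcal/mol.

Where does the step lead?

The step has a -17.2 kcal/mol reaction energy at B3LYP-D3(BJ)/def2-SVP in the gas phase, in electronic energy, between the minima at the two ends of the path.

The step shows a -22.1 kcal/mol reaction energy at ωB97M-V/def2-TZVP//B3LYP-D3(BJ)/def2-SVP in the gas phase, in electronic energy, between the minima at the two ends of the path.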